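`C[C:6]#[N+:3][CH2-:2].C=[C:1]=[CH2:5]`

C6 carries a methyl group, and C2 and C5 each carry two hydrogens, in the reaction as drawn: `C[C:6]#[N+:3][CH2-:2].C=[C:1]=[CH2:5]>>C=[C:1]1[C:6](C)=[N:3][CH2:2][CH2:5]1`.

The step drawn here, read from left to right, is a 1,3-dipolar cycloaddition of a nitrile ylide to an alkene.

What is each molecule? The ylide is a chain of C6, N3 and C2, with C6 triply bonded to N3, a formal positive charge on N3 and a formal negative charge on C2. The partner is allene, with C1 as its central carbon and C5 as one of its two terminal methylene carbons.

Which bonds change? Two bonds form: C6-C1 and C2-C5. C1-C5 drops to a single bond.

What is new in the product? It has a five-membered ring of C1, C6, N3, C2 and C5, in which C1 bears an exocyclic methylene and C6 bears a double bond to N3. No formal charge remains.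

The class here is one where two molecules meet at the saddle point; the barriers stand above the separated molecules, and B3LYP-D3(BJ)/def2-SVP, gas phase, supplied energies, geometries and harmonic frequencies.

No vibration is ever at rest; what all of them keep at absolute zero is the zero-point energy, and its change enters the barrier.

The electronic barrier of this step, 5.3 kcal/mol, becomes 6.5 kcal/mol with zero-point energy: the correction amounts to +1.2 kcal/mol.

Over 250 counted steps of the class: a median correction of +1.2 kcal/mol, +0.9 kcal/mol to +1.6 kcal/mol for four in five; this step's correction lies inside that range.

With 1.2 kcal/mol added, the electronic barrier met the barrier with zero-point energy within 0.4 kcal/mol in at least four of five counted steps; the same serves for a further step of the class.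

On this step the rule predicts 6.5 kcal/mol, the calculation finds 6.5 kcal/mol, 0.0 kcal/mol away, inside the margin.

How often such an estimate holds was counted on some computed cases of the class; for further cases it may hold less often.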